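The bonds that change can be read straight off the drawn reaction: `C[C:7]1([CH:9]=[C:2]=[O:1])C=N[N:6]1N>>C[c:7]1cn[n:6](N)[c:2](=[O:1])[cH:9]1`. The starting material is a four-membered ring holding two nitrogens, one of them carrying an amino group, and a ring carbon that bears a methyl group and a ketene side chain. The product is a six-membered ring with a ring carbonyl group. N6-C2 forms and N6-C7 breaks.

In the order reactant end of the path, transition state, product end, the bonds that change have these Wiberg orders (IAO basis, at B3LYP-D3(BJ)/def2-SVP): N6-C2 0.02, 0.69, 1.04; N6-C7 0.92, 0.48, 0.05; C2-C9 1.69, 1.35, 1.15; C2-O1 2.06, 1.77, 1.62; C7-C9 0.97, 1.21, 1.57.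

N6 is the ring nitrogen that carries the amino group, C2 is the central carbon of the ketene, and C7 is the ring carbon with the methyl group. For these two bonds the calculation finds that at the transition state N6-C2, which forms, has gone through 65% of its change in bond order, the most among the bonds that form or break, and N6-C7, which breaks, through 50%, the least.

Again reactant end, transition state, product end of the path: the labelled atoms' IAO charges, at B3LYP-D3(BJ)/def2-SVP, in e: C2 0.44, 0.39, 0.36; C9 -0.38, -0.38, -0.20; C7 0.13, 0.15, 0.02; N6 -0.08, 0.00, 0.10; O1 -0.27, -0.41, -0.51.

O1 is the ketene oxygen, which ends up as the carbonyl oxygen of the six-membered ring. It sits next to the N6-C2 bond, attached to C2, and it lies elsewhere in the molecule from the N6-C7 bond. According to the computed charges, the largest shift toward negative charge among the labelled atoms on the way to the transition state is O1's: 0.14 e.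

The larger part of the shift in charge on the labelled atoms takes place after the transition state.

For the migration of N6 from the methyl-bearing carbon to the ketene carbon, the computed path shows a 30.8 kcal/mol barrier in electronic energy above the minimum at the reactant end of the path at ωB97M-V/def2-TZVP//B3LYP-D3(BJ)/def2-SVP in the gas phase.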